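`C[S@:1]([CH2:3][CH3:5])=[N:8]S(=O)(=O)C(F)F`

H5-N8 forms, H5-C5 breaks and C3-S1 breaks in the step drawn as `C[S@:1]([CH2:3][CH3:5])=[N:8]S(=O)(=O)C(F)F>>[CH2:5]=[CH2:3].C[S:1][NH:8]S(=O)(=O)C(F)F`. The step drawn here, read from left to right, is a syn elimination of a sulfilimine over five centres, the nitrogen taking the beta hydrogen, giving an alkene and a sulfenamide.

The reactant side has one molecule, `[CH3:5][CH2:3][S@@:1](C)=[N:8]S(=O)(=O)C(F)F`, a sulfilimine whose S1 bears an ethyl group through C3, with C5 as the terminal carbon of that group and H5 among the hydrogens on C5. N8 is doubly bonded to S1 and bears a sulfonyl group, which carries a difluoromethyl group. The product side has two molecules. One is ethene, `[CH2:5]=[CH2:3]`, made of C3 and C5 with their remaining hydrogens. The other is the sulfenamide `C[S:1][NH:8]S(=O)(=O)C(F)F`, which holds S1, N8 and H5. The new bond is H5-N8, and it gives N8 a hydrogen. H5-C5 is lost from a carbon that becomes part of ethene, and C3-S1 is lost from the sulfur, which parts the two-carbon unit from the rest. C5-C3, a single bond in the reactant, rises to a double bond. The bond between sulfur and nitrogen is drawn double in the reactant and single in the sulfenamide. S1 is drawn as a stereocentre in the reactant, and the sulfenamide carries no such mark at S1.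

Geometries, harmonic frequencies and energies are all computed at B3LYP-D3(BJ)/def2-SVP in the gas phase; each reaction energy is the difference between the separate, relaxed molecules of the two sides: what the product side has, less what the reactant side has; throughout this class one molecule becomes two. The correction of this step is -3.1 kcal/mol: its reaction energy is 4.5 kcal/mol in electronic energy and 1.4 kcal/mol with zero-point energy. Zero-point energy is what vibrations hold even at absolute zero; where one molecule splits, some of its vibrations turn into translation and rotation of the two parts, which takes from the product side's zero-point energy. Over all 8,144 computed steps in which one molecule becomes two, whatever their class, none larger than 24 non-hydrogen atoms, the median of the corrections is -3.8 kcal/mol and four in five fall between -5.0 kcal/mol and -2.4 kcal/mol; where no class is known, take 3.8 kcal/mol off the electronic reaction energy and keep a margin of 1.4 kcal/mol. For the 39 steps counted in this class alone the correction has a median of -2.9 kcal/mol and spans -3.1 kcal/mol to -2.3 kcal/mol in four cases of five; this step's own correction lies at the lower end of that range. With the class known, take 2.9 kcal/mol off a further step's electronic reaction energy to get the one with zero-point energy, with a margin of 0.6 kcal/mol, that range's farthest reach from its median; it is the correction's spread that the margin measures: how accurate the reaction energy is at this level is another matter. On this step, by the count of molecules alone, 4.5 kcal/mol less 3.8 kcal/mol gives 0.7 kcal/mol, 0.7 kcal/mol from the computed 1.4 kcal/mol: inside the count's margin of 1.4 kcal/mol. The class's rule yields 4.5 kcal/mol less 2.9 kcal/mol, that is 1.6 kcal/mol, and leaves 0.2 kcal/mol to the computed 1.4 kcal/mol: inside the class's margin of 0.6 kcal/mol; here the class's rule comes nearer.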